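How high is the barrier for this step, and what does its transition state look like?

Start with what the forecaster could see, and what it could not. It was handed the structures, the bonds that change, the level of theory and the medium. It saw no energy, no length and no bond order from the calculation. Here is the step as drawn: `FC(F)(F)C(F)(F)[c:13]1[cH:12][cH:10][c:5]([O:9][CH2:8][CH:6]=[CH2:2])[cH:7][cH:1]1>>FC(F)(F)C(F)(F)[C:13]1=[CH:12][C@@H:10]([CH2:2][CH:6]=[CH2:8])[C:5](=[O:9])[CH:7]=[CH:1]1`

As drawn, from left to right, this step is a Claisen-type [3,3]-sigmatropic rearrangement of an allyl vinyl or allyl aryl ether, sulfide or amine.

Now read the structures with care. In the reactant, O9 sits on the ring carbon C5 and carries a chain of three carbons, C8, C6 and C2, with a double bond between C6 and C2. C10 is a ring neighbour of C5. The pentafluoroethyl group stands on C13, across the benzene ring from C5. In the product, C10 carries a hydrogen and the chain, now attached through C2, and O9 is a carbonyl oxygen on C5.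

So C10-C2 forms and O9-C8 breaks. C5-O9 rises to a double bond, while C10-C5 drops to a single bond. In the chain, C8-C6 rises to a double bond and C6-C2 drops to a single bond. Around the ring, C12-C13 and C1-C7 rise to double bonds, while C10-C12, C13-C1 and C5-C7 drop to single bonds.

From these drawings the forecaster reasoned that the pentafluoroethyl group would pull electron density out of the ring and away from C10. It reasoned that the ring should then be slightly less willing to form C10-C2 and give up its benzene ring. The forecaster expected a barrier a little above that of the same ether without this group. The forecaster judged that losing the benzene ring would make the step endothermic, which should shift the transition state somewhat toward the product side. It reasoned that the electron-poor ring should add a slight further shift in that direction. The forecaster pictured O9-C8 as already stretched and C10-C2 as still long at the transition state. Even so, the forecaster judged the transition state to be central. It guessed one figure for the barrier and one length each for C10-C2 and O9-C8.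

Now we can turn to the calculation. What follows is electronic energy at ωB97X-D/def2-TZVP on geometries from B3LYP-D3(BJ)/def2-SVP in the gas phase wherever nothing else is named, with each barrier counted from the minimum at the reactant end of the path.

For the climb out of the ether, the calculation gives a barrier of 40.5 kcal/mol in electronic energy above the minimum at the reactant end of the path at ωB97X-D/def2-TZVP//B3LYP-D3(BJ)/def2-SVP in the gas phase. The blind forecast of 33.5 kcal/mol for the barrier in electronic energy above the minimum at the reactant end of the path at ωB97X-D/def2-TZVP//B3LYP-D3(BJ)/def2-SVP in the gas phase was 7.0 kcal/mol too low.

The far end of the path brings a reaction energy of 12.1 kcal/mol in electronic energy between the minima at the two ends of the path at ωB97X-D/def2-TZVP//B3LYP-D3(BJ)/def2-SVP in the gas phase.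

What does the saddle point look like? It is a chair, its ring made of the six atoms C10, C5, O9, C8, C6 and C2, and it has a single imaginary frequency of 365i cm-1. C10-C2 makes up 51% of the stretching of the two forming and breaking bonds in the imaginary mode, and O9-C8 makes up 49% of the stretching of the two forming and breaking bonds in the imaginary mode.

Take the breaking bond next. The ether has O9-C8 measuring 1.42 Å at the reactant end of the path, and the optimised saddle point has O9-C8 measuring 2.15 Å at the transition state. The forecast of 1.92 Å for O9-C8 was 0.23 Å too short.

Now the new bond. The product has C10-C2 measuring 1.57 Å at the product end of the path, and the saddle point has C10-C2 measuring 2.21 Å at the transition state. The forecast of 2.25 Å for C10-C2 was 0.04 Å too long, which counts as a hit.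

Lengths give one view, and bond orders and charges give another. By bond order is meant the Wiberg bond order in the IAO basis, by charge the IAO charge, at B3LYP-D3(BJ)/def2-SVP.

Around the oxygen, the reactant has O9 with a charge of -0.32 e at the reactant end of the path and C8 with a charge of -0.04 e. At the saddle point the same two atoms appear as O9 with a charge of -0.44 e at the transition state and C8 with a charge of -0.14 e.

The ring of six carries a bond order of 1.47 for C5-O9 and a bond order of 1.17 for C10-C5. The chain carries a bond order of 1.52 for C8-C6 and a bond order of 1.42 for C6-C2. Around the six-carbon ring the calculation has a bond order of 1.27 for C10-C12 and a bond order of 1.53 for C12-C13, then a bond order of 1.24 for C13-C1 and a bond order of 1.61 for C1-C7.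

The two bonds at the centre of the question stand at a bond order of 0.37 for C10-C2 and a bond order of 0.28 for O9-C8. C10-C2 has made 39% of its change in bond order, and O9-C8 has made 71% of its change in bond order. O9-C8 is further along than C10-C2 at the transition state, and along the path the bonds change in one stage. On average the two forming and breaking bonds stand at 55% of their change in bond order at the transition state. The blind forecast that the transition state would be central holds: the saddle point is central.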